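B: How high is the barrier of this step, and how far have its bonds changed at the transition state?

A: The step as drawn: `[C@@H]1([C@@H](c2c(c(cc([CH:1]=[O:6])c2)O)O1)CO)c1cc(OC)c(O)cc1.N1N([C:7]N2CCCC2=1)c1ccccc1.CO>>n12[c:7]([C@H:1](c3cc4[C@@H](CO)[C@H](c5ccc(O)c(c5)OC)Oc4c(O)c3)[O-:6])[n+](-c3ccccc3)nc2CCC1.CO`. As drawn, the step is an addition of an N-heterocyclic carbene to an aldehyde, with methanol beside the oxygen.

B: Which bonds change between the two sides?

A: C1-C7 forms, and C1-O6 falls to a single bond. The drawn methanol is the same on both sides.

B: What sits on the reacting atoms?

A: C1 carries a hydrogen and O6, and it is bonded to a benzene ring. That ring also bears a hydroxyl group and the oxygen of a fused five-membered ring. C7 stands between two nitrogens, and one of them bears the phenyl group. In the product, O6 carries a formal negative charge and the nitrogen with the phenyl group a formal positive one.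

B: Two questions are open, then. How close do C1 and C7 come at the saddle point, and how much of the double bond between C1 and O6 remains there?

A: The optimised structure has a C1-C7 separation of 2.02 Å in the transition state, with C1-C7 at 1.54 Å at the end of the path.

B: And the bond orders?

A: For these, the Wiberg bond orders stem from GFN2-xTB. The calculation gives a C1-C7 bond order of 0.40 in the transition structure beside a C1-O6 bond order of 1.56.

B: Now the energy. How high is the climb, and where does the step finish?

A: The source of both geometries and energies is OrbMol v2 (a neural network potential). The potential was built to copy ωB97M-V/def2-TZVPD. Each electronic energy holds a correction from a small network taught on related steps at the potential's target DFT level. For the energies here, gas-phase electronic energy is meant, measured from the starting minimum; at the reactant end the molecules form a single complex. The computation yields a barrier that comes to 9.2 kcal/mol. The step itself comes out with an energy change of 0.5 kcal/mol from one end of the path to the other, the products lying together as one complex. The barrier counts from a single arrangement and conformer of the partners, and a lower one may exist. The drawing leaves out a hydrogen bond from a hydroxyl hydrogen of the methanol to O6, present at all three points.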